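Four bonds concern you in `C[C@:3]1(CC#N)[CH:5]=[CH:2][O:9]1>>C/[C:3](CC#N)=[CH:5]/[CH:2]=[O:9]`: O9-C3, O9-C2, C5-C3 and C2-C5. Take them one at a time. O9-C3 breaks. O9-C2 rises to a double bond. C5-C3 rises to a double bond. C2-C5 drops to a single bond. Notice that every one of these atom pairs is already joined in the reactant. What do you have at the end? C3, C5 and C2 remain a chain of three carbons, and O9 stays on C2 as the oxygen of an aldehyde.

The step drawn here, read from left to right, is a four-electron ring opening of a 2H-oxete.

What sits on the reacting atoms? The reactant has a four-membered ring. C3 carries a methyl group and a cyanomethyl group, and C2 and C5 each carry one hydrogen. C3 is a stereocentre as drawn, and in the product it is one end of a carbon-carbon double bond.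

Now, what do you want to know? How long is O9-C3 at the top of the path? What do O9-C2 and C5-C3 look like at that point? Does charge gather at either end of the breaking bond? And is there anywhere to stop on the way?

Two measures come in here: the bond orders are of Wiberg's kind, in the IAO basis and the charges are IAO charges, at B3LYP-D3(BJ)/def2-SVP. Start with the distance. The optimised reactant has an O9-C3 distance of 1.48 Å at the reactant end of the path, and the transition state has an O9-C3 distance of 2.04 Å at the transition state. The bond that is breaking has an O9-C3 bond order of 0.45, and O9-C3 has made 54% of its change in bond order. What of the other three bonds? At the transition state you find an O9-C2 bond order of 1.38, a C5-C3 bond order of 1.22 and a C2-C5 bond order of 1.51.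

Next, the charge at the two ends of the breaking bond. The reactant end of the path has O9 with a charge of -0.38 e at the reactant end of the path and C3 with a charge of 0.27 e. The transition state has O9 with a charge of -0.46 e at the transition state and C3 with a charge of 0.27 e.

Where does this point lie between reactant and product? The transition state is central. Is there a stop on the way? The path has a single stage.

That leaves the energy. Unless something else is named, an energy here is an electronic energy at ωB97M-V/def2-TZVP on geometries from B3LYP-D3(BJ)/def2-SVP in the gas phase, and a barrier is counted from the reactant at its lowest located minimum. How high is the climb from the four-membered ring? The calculation gives a barrier in electronic energy above the reactant at its lowest located minimum at ωB97M-V/def2-TZVP//B3LYP-D3(BJ)/def2-SVP in the gas phase that comes to 29.1 kcal/mol. And where does the step end, once the ring is open? The computed step closes with a -20.7 kcal/mol reaction energy in electronic energy between the separate, relaxed molecules of the two sides at ωB97M-V/def2-TZVP//B3LYP-D3(BJ)/def2-SVP in the gas phase.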